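`C[Si:2](C)(C)[CH2:5][C:7](C1CC1)=[O:1]>>C[Si:2](C)(C)[O:1][C:7](C1CC1)=[CH2:5]`

`C[Si:2](C)(C)[CH2:5][C:7](CC#N)=[O:1]>>C[Si:2](C)(C)[O:1][C:7](CC#N)=[CH2:5]`

Each of the two reactions drawn here, read from left to right, is a 1,3-shift of a silyl group from carbon to oxygen.

The single change between the two structures is the group on C7: a cyclopropyl group in the cyclopropyl member, a cyanomethyl group in the cyanomethyl member. The cyclopropyl group is a three-membered carbon ring joined through one of its ring carbons. The cyanomethyl group is joined through a methylene carbon, and that carbon bears a cyano group. Each reactant is a ketone, with C7 as the carbonyl carbon and O1 as its oxygen. The other neighbour of C7 is the methylene carbon C5, which bears a trimethylsilyl group through Si2. In both reactions Si2-O1 forms and Si2-C5 breaks, C5-C7 rises to a double bond, and C7-O1 drops to a single bond. The varied group stands directly on C7, an atom at neither end of the bond that forms or the bond that breaks; C7 is next to both C5 and O1. Each product is a silyl enol ether: O1 bears the trimethylsilyl group, C5 is a terminal methylene, and C7 carries O1, the varied group and the double bond to C5.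

The two barriers have the same kind of zero: the reactant at its lowest located minimum; which barrier is the lower is said only for gaps over 1.0 kcal/mol; the numbers compared are electronic energies in the gas phase; one set of geometries, from B3LYP-D3(BJ)/def2-SVP, serves both levels.

The cyclopropyl member's barrier stands at 34.1 kcal/mol and the cyanomethyl member's at 37.6 kcal/mol at B3LYP-D3(BJ)/def2-SVP; the gap is 3.5 kcal/mol, and the lower barrier is the cyclopropyl member's.

The cyclopropyl member comes to a barrier of 32.9 kcal/mol at B3LYP-D3(BJ)/def2-TZVP, the cyanomethyl member to one of 36.5 kcal/mol, a gap of 3.6 kcal/mol with the cyclopropyl member as the lower.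

The change from B3LYP-D3(BJ)/def2-SVP to B3LYP-D3(BJ)/def2-TZVP moves the cyclopropyl member's barrier by -1.2 kcal/mol and the cyanomethyl member's by -1.1 kcal/mol: the gap (the cyanomethyl member's barrier less the cyclopropyl member's) goes from +3.5 kcal/mol to +3.6 kcal/mol and so moves by 0.1 kcal/mol.

With 196 pairs of 185 reactions of this class counted, a single barrier moves by a median of 1.6 kcal/mol, the gap of a pair by a median of 0.4 kcal/mol, signs left aside; eight of ten gaps stay within 0.7 kcal/mol; counted over the 127 pairs whose gap is called at B3LYP-D3(BJ)/def2-SVP: the same order at B3LYP-D3(BJ)/def2-TZVP in 115, the other order in none, too close to call in 12; the count takes in this pair too.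

When a further pair of the class is taken up, the gap at B3LYP-D3(BJ)/def2-TZVP is estimated as the gap at B3LYP-D3(BJ)/def2-SVP, plus or minus 0.7 kcal/mol in eight cases of ten; the barriers themselves move at least twice as far: 1.6 kcal/mol in the median against 0.4 kcal/mol; the 0.7 kcal/mol comes from the spread of the gaps' moves and says nothing of the error of either level.

This pair's gap moves by 0.1 kcal/mol, within the allowance of 0.7 kcal/mol; and the order stands: the lower barrier is the cyclopropyl member's at B3LYP-D3(BJ)/def2-SVP and at B3LYP-D3(BJ)/def2-TZVP.

How often such an estimate holds was counted on some computed cases of the class; for further cases it may hold less often.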